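Here is my reaction, `CCOC(=O)/[CH:2]=[CH:7]/[CH:6]=[CH:9]/COC[CH:1]=[CH2:8]>>CCOC(=O)[C@@H:2]1[CH2:8][C@H:1]2COC[C@@H:9]2[CH:6]=[CH:7]1`: how high is its barrier, and what does its transition state look like?

On seeing these structures, the forecaster pictured a diene over C2, C7, C6 and C9 that would meet the vinyl end C1-C8. Let us put a name to that.

As drawn, from left to right, this step is an intramolecular Diels-Alder reaction.

Now read the drawing slowly with me. C2 bears the ester group. C7-C2 and C9-C6 are drawn double, and C6-C7 between them is drawn single. From C9 a chain runs through a methylene, the ether oxygen and a second methylene to C1, and C1-C8 is the terminal double bond. Two bonds form, C9-C1 and C2-C8. C7-C2, C9-C6 and C1-C8 each drop to a single bond, and C6-C7 rises to a double bond. The product as drawn holds a six-membered carbon ring fused to a five-membered ring that contains the ether oxygen.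

With that in view, follow the forecaster's reasoning. The forecaster reasoned that the ester would make the diene electron-poor. It thought the unactivated alkene would bring no strong polarization to help. The forecaster concluded that the reaction would have to rely on the intramolecular advantage, and it guessed a figure for the barrier from that.

The two partial bonds came next in its thinking. The forecaster argued that the tether ring would constrain C9-C1 and force it shorter. It expected C2-C8, at the ester-bearing end of the diene, to be the longer of the two, and it guessed a length for each. The forecaster judged that both partial bonds would stay above their final lengths, and it thought the diene would be only partly rearranged. From this it concluded that the transition state would be central.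

Now the calculation. The path treated here has a trans ring fusion, and the carbonyl group on C2 is s-cis: its oxygen lies on the same side of its bond to C2 as the double bond C7-C2. The transition state carries a single imaginary frequency of 440i cm-1. Along the path the bonds change in one stage. Next comes the motion across the saddle: of the stretching of the two forming bonds in the imaginary mode, C9-C1 makes up 51%.

Take the tethered bond to begin with. The optimised saddle point has C9-C1 at 2.14 Å at the transition state. The forecast of 2.15 Å for C9-C1 came out 0.01 Å too long, which counts as a hit. The far end of the path has C9-C1 at 1.53 Å at the product end of the path.

Then go to the ester-bearing carbon, where the structure shows C2-C8 at 2.33 Å at the transition state. The forecast of 2.35 Å for C2-C8 came out 0.02 Å too long, which counts as a hit. In the finished molecule we find C2-C8 at 1.56 Å at the product end of the path. Setting the two partial bonds side by side, C9-C1 at the transition state, 2.14 Å, is shorter than C2-C8, 2.33 Å.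

Lengths are one measure, and electrons give another, so we need a definition: by bond order is meant the Wiberg bond order in the IAO basis, by charge the IAO charge, at B3LYP-D3(BJ)/def2-SVP. The bond order of C9-C1 at the transition state, 0.37, and that of C2-C8, 0.33, are about the same. Among the bonds drawn double in the reactant stand C9-C6 with a bond order of 1.43 at the transition state, C7-C2 with a bond order of 1.45 and C1-C8 with a bond order of 1.51. Between C9-C6 and C7-C2 lies C6-C7 with a bond order of 1.41.

How far along the path does that place the saddle point? C9-C1 has made 38% of its change in bond order, and C2-C8 has made 34% of its change in bond order. On average the two forming bonds stand at 36% of their change in bond order. The blind forecast that the transition state would be central does not hold: the saddle point is early.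

That leaves the energy you asked about. The level is ωB97M-V/def2-TZVP//B3LYP-D3(BJ)/def2-SVP in the gas phase and the energies are given in electronic energy, unless something else is named; a barrier is counted from the reactant at its lowest located minimum. The overall step comes with a reaction energy in electronic energy between the separate, relaxed molecules of the two sides at ωB97M-V/def2-TZVP//B3LYP-D3(BJ)/def2-SVP in the gas phase that comes to -34.0 kcal/mol. For the climb itself the calculation gives a barrier in electronic energy above the reactant at its lowest located minimum at ωB97M-V/def2-TZVP//B3LYP-D3(BJ)/def2-SVP in the gas phase that comes to 25.6 kcal/mol. The blind forecast of 26.0 kcal/mol for the barrier in electronic energy above the reactant at its lowest located minimum at ωB97M-V/def2-TZVP//B3LYP-D3(BJ)/def2-SVP in the gas phase came out 0.4 kcal/mol too high, which counts as a hit.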